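`COC(=O)[N:9]=[N+:2]=[N-:5].CC(C)N1C(=O)[CH:7]=[CH:1]C1=O`

Five atoms make up the ring in which the bonds change at the saddle point, N9, N2, N5, C1 and C7, and the reaction drawn with these labels is `COC(=O)[N:9]=[N+:2]=[N-:5].CC(C)N1C(=O)[CH:7]=[CH:1]C1=O>>COC(=O)[N:9]1[N:2]=[N:5][C@@H:1]2C(=O)N(C(C)C)C(=O)[C@H:7]12`. N9 is the azide nitrogen that carries the ester group, and N5 is the terminal nitrogen at the other end of the azide chain. C7 and C1 are the two doubly bonded carbons of the ring that carries the isopropyl group on its nitrogen. Two bonds form, N9-C7 and N5-C1. C7-C1 drops to a single bond, and N9-N2 drops to a single bond. The step drawn here, read from left to right, is a 1,3-dipolar cycloaddition of an azide to an alkene.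

Where do the structures of this step come from? The saddle point and the minima on both sides were optimised at B3LYP-D3(BJ)/def2-SVP, and every other level named here is a single point on those geometries. Unless something else is named, barriers are counted from the separated molecules and given in electronic energy, in the gas phase, at B3LYP-D3(BJ)/def2-SVP.

What does going to each other level do to the barrier? The geometry's own level carries a dispersion term, and that term comes first. At B3LYP-D3(BJ)/def2-SVP, in electronic energy, the D3(BJ) dispersion term lowers the barrier, counted from the separated molecules, by 9.2 kcal/mol. Two levels then share one functional and differ in basis set. For the first of them, from B3LYP-D3(BJ)/def2-SVP to M06-2X/6-31G(d)//B3LYP-D3(BJ)/def2-SVP the barrier, counted from the separated molecules, rises by 4.1 kcal/mol; both barriers are in electronic energy in the gas phase. For the second, from B3LYP-D3(BJ)/def2-SVP to M06-2X/6-311+G(d,p)//B3LYP-D3(BJ)/def2-SVP the barrier, counted from the separated molecules, rises by 6.4 kcal/mol; both barriers are in electronic energy in the gas phase. The last two levels share one basis set and differ in functional. For the first of these, from B3LYP-D3(BJ)/def2-SVP to ωB97X-D/def2-TZVP//B3LYP-D3(BJ)/def2-SVP the barrier, counted from the separated molecules, rises by 10.5 kcal/mol; both barriers are in electronic energy in the gas phase. For the second, from B3LYP-D3(BJ)/def2-SVP to ωB97M-V/def2-TZVP//B3LYP-D3(BJ)/def2-SVP the barrier, counted from the separated molecules, rises by 7.3 kcal/mol; both barriers are in electronic energy in the gas phase.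

How high does the barrier stand at each level? The reference is a barrier of 10.8 kcal/mol at B3LYP-D3(BJ)/def2-SVP in the gas phase, in electronic energy, above the separated molecules. Taking the dispersion term away leaves a barrier of 20.0 kcal/mol at B3LYP/def2-SVP//B3LYP-D3(BJ)/def2-SVP in the gas phase, in electronic energy, above the separated molecules. The pair that shares a functional opens with a barrier of 14.9 kcal/mol at M06-2X/6-31G(d)//B3LYP-D3(BJ)/def2-SVP in the gas phase, in electronic energy, above the separated molecules. Its second member has a barrier of 17.2 kcal/mol at M06-2X/6-311+G(d,p)//B3LYP-D3(BJ)/def2-SVP in the gas phase, in electronic energy, above the separated molecules. The pair that shares a basis set opens with a barrier of 21.3 kcal/mol at ωB97X-D/def2-TZVP//B3LYP-D3(BJ)/def2-SVP in the gas phase, in electronic energy, above the separated molecules. Its second member has a barrier of 18.1 kcal/mol at ωB97M-V/def2-TZVP//B3LYP-D3(BJ)/def2-SVP in the gas phase, in electronic energy, above the separated molecules.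

What does the whole step come to, product against reactants, in the same order of levels? The reference here is a reaction energy of -26.2 kcal/mol at B3LYP-D3(BJ)/def2-SVP in the gas phase, in electronic energy, between the separate, relaxed molecules of the two sides. Taking the dispersion term away leaves a reaction energy of -19.1 kcal/mol at B3LYP/def2-SVP//B3LYP-D3(BJ)/def2-SVP in the gas phase, in electronic energy, between the separate, relaxed molecules of the two sides. The pair that shares a functional has a reaction energy of -31.9 kcal/mol at M06-2X/6-31G(d)//B3LYP-D3(BJ)/def2-SVP in the gas phase, in electronic energy, between the separate, relaxed molecules of the two sides, and then a reaction energy of -28.0 kcal/mol at M06-2X/6-311+G(d,p)//B3LYP-D3(BJ)/def2-SVP in the gas phase, in electronic energy, between the separate, relaxed molecules of the two sides. The pair that shares a basis set has a reaction energy of -25.0 kcal/mol at ωB97X-D/def2-TZVP//B3LYP-D3(BJ)/def2-SVP in the gas phase, in electronic energy, between the separate, relaxed molecules of the two sides, and then a reaction energy of -27.7 kcal/mol at ωB97M-V/def2-TZVP//B3LYP-D3(BJ)/def2-SVP in the gas phase, in electronic energy, between the separate, relaxed molecules of the two sides.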